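Question: for the addition of `NC=O` to `[H]/N=C(/C)OC`, describe the step from its structures and state how high its barrier is at each level of theory applied to it.

Answer. The labelled reaction is `[H]/N=[C:9](/C)[O:6]C.N[CH:1]=[O:4]>>[H]/N=[C:9](/C)[O:4][CH:1](N)[O:6]C`. In `[H]/N=[C:9](/C)[O:6]C` the carbon C9 carries a methyl group, an imine nitrogen with one hydrogen, and the oxygen O6, which in turn carries a methyl group. In `N[CH:1]=[O:4]` the carbon C1 bears an amino group and one hydrogen and is doubly bonded to O4. In the product `[H]/N=[C:9](/C)[O:4][CH:1](N)[O:6]C` the atom C1 holds both oxygens, and C9 is bonded to O4 in place of O6. Reading the two sides against each other, O6-C1 forms, C9-O4 forms and C9-O6 breaks, while C1-O4 drops to a single bond. The formamide unit thus enters between C9 and its methoxy oxygen. At the saddle point the reacting atoms C1, O4, C9 and O6 make up a ring of four atoms.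

How high is the barrier of this exchange, and how does the number differ from one level to another? The convention comes before any energy: barriers are counted from the separated molecules; unless something else is named they are given in electronic energy, in the gas phase, at B3LYP-D3(BJ)/def2-SVP. That level is also the one at which the saddle point and the minima were optimised; every other level is a single point on those geometries.

Going through the levels by name, on the geometries optimised at B3LYP-D3(BJ)/def2-SVP, the saddle point's and those of the minima on both sides, the barrier in electronic energy above the separated molecules in the gas phase comes to 51.5 kcal/mol at B3LYP-D3(BJ)/def2-SVP, 56.7 kcal/mol at B3LYP/def2-SVP and 58.5 kcal/mol at M06-2X/def2-TZVP. What does the dispersion term contribute within the pair of levels that share a basis set? Here at B3LYP-D3(BJ)/def2-SVP, in electronic energy, the D3(BJ) dispersion term lowers the barrier, counted from the separated molecules, by 5.1 kcal/mol. What is the shift for the remaining level? In the calculation, set against B3LYP-D3(BJ)/def2-SVP, M06-2X/def2-TZVP//B3LYP-D3(BJ)/def2-SVP raises the barrier, counted from the separated molecules, by 7.0 kcal/mol, both in electronic energy in the gas phase.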